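A: The forecaster thought the tetrazine ring in `c1cn([C@@H]2O[C@@H]([C@H](O)C2=C)CO)c(=O)nc1NC(c1ccc(-[c:2]2[n:3][n:11][c:8]([n:7][n:10]2)C)cc1)=O.[CH2:4]=[CH:6]OC>>c1c(ccc(c1)[C@@:2]12[N:10]=[N:7][C@:8]([C@H:6](OC)[CH2:4]1)(C)[N:11]=[N:3]2)C(=O)Nc1nc(=O)n([C@H]2C(=C)[C@H]([C@@H](CO)O2)O)cc1` should be the electron-poor partner and the double bond of the ether the electron-rich one.

B: This is a cycloaddition of an alkene to a tetrazine, as far as the bicycle that still holds nitrogen. What did the forecaster have in hand?

A: The forecaster was given the structures, the changing bonds, the method and what was asked, but no number.

B: Two bonds form, C2-C4 and C8-C6. C4 and C6 are the two alkene carbons. C2 carries the aryl group, C8 the methyl group and C6 the methoxy group. How did it weigh the first of those bonds?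

A: The forecaster reasoned that the methoxy group would push electron density onto C4 and make it the nucleophilic end of the alkene. It expected C2 to be a reasonable electrophilic site, since the para amide carbonyl should make the aryl group mildly withdrawing. It also expected the unsubstituted C4 to meet little resistance. The forecaster concluded that C2-C4 would be the shorter new bond at the saddle point.

B: And the bond between the two substituted centres?

A: The forecaster argued that C6 would build up some oxocarbenium character. It thought the donating methyl group would leave C8 as the less electrophilic tetrazine carbon. It expected the joining of those two centres to be more demanding. The forecaster concluded that C8-C6 would be clearly longer than C2-C4 in the transition state.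

B: What about the height of the climb?

A: The forecaster judged the tetrazine only moderately activated. It judged the ether a moderate partner with nothing pent up to release.

B: Did it count from separated partners?

A: The forecaster reasoned that the attraction between the bound partners would add to a climb counted from them.

B: Then to the calculation.

A: OrbMol v2 (a neural network potential) yielded both geometries and energies. The potential approximates ωB97M-V with def2-TZVPD. Energies and geometries both include a correction from a small network taught on like steps at the potential's target DFT level. Gas-phase electronic energy is meant, counted from the two partners' complex. The calculation arrives at an activation barrier of 22.1 kcal/mol. The blind forecast of 17.5 kcal/mol for the barrier turned out 4.6 kcal/mol too low. The start is one located arrangement of the partners, in one conformer, which need not be the lowest.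

B: And the two sides of the step?

A: They differ by a reaction energy that comes to -9.9 kcal/mol from the first minimum to the last.

B: What does the saddle point look like?

A: GFN2-xTB yielded charges and Wiberg bond orders. Between the partners, the substrate has taken up electron density at the transition state, and the methyl vinyl ether has given up electron density at the saddle point.

B: And the bonds of the alkene and the ring?

A: The ether's carbon-carbon bond shows a C4-C6 bond order of 1.43 in the transition structure. Around C2 the ring has a C2-N3 bond order of 1.19 and a C2-N10 bond order of 1.17. Around C8 it has an N11-C8 bond order of 1.24 and a C8-N7 bond order of 1.24. The two nitrogen-nitrogen bonds carry an N3-N11 bond order of 1.54 and an N7-N10 bond order of 1.56.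

B: Now the new bonds, one at a time.

A: The calculation pairs a C2-C4 bond order of 0.41 with C2-C4 at 2.00 Å at the transition state. The guess of 2.05 Å for C2-C4 proved 0.05 Å too long. Next comes C2-C4 measuring 1.55 Å at the end of the path.

B: And the remaining one?

A: The other new bond is C8-C6, with C8-C6 of length 1.56 Å at the path's product end. Beside that stand a C8-C6 bond order of 0.26 in the transition structure and C8-C6 measuring 2.20 Å in the transition state. The guess of 2.45 Å for C8-C6 was 0.25 Å too long.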